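`[Br-:5].C[C@H:8](c1ccccc1)[Br:4]`

Question: how high is the barrier for the exchange of bromide at the carbon C8 of `C[C@@H:8]([Br:4])c1ccccc1`, and how does the figure depend on what kind of number is quoted?

The reacting carbon C8 carries four things as drawn: a methyl group, a phenyl ring, a hydrogen and the bromine Br4. The partner is a free bromide ion, Br5. The whole change is `[Br-:5].C[C@H:8](c1ccccc1)[Br:4]>>C[C@@H:8](c1ccccc1)[Br:5].[Br-:4]`. Br5-C8 forms, C8-Br4 breaks, and the stereocentre at C8 is drawn inverted in the product `C[C@H](Br)c1ccccc1`. The two sides consist of mirror-image bromides, each with a bromide ion.

The forecaster reasoned that the two sides should be equal in energy by symmetry. For the climb, the forecaster thought that the methyl group would hamper the approach to C8 from the rear. It reasoned that the ring next to C8 could spread the charge at the saddle point and so ease the exchange. The forecaster argued that the polar medium would favour the free ion over the charge-spread saddle point, which should keep the climb from being small.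

Now an energy is needed, and its convention comes along: barriers are counted from the separated molecules; the geometries were optimised in that medium too; unless something else is named they are given in electronic energy, in a conductor-like polarizable continuum model of acetonitrile, at ωB97M-V/def2-TZVP//B3LYP-D3(BJ)/ma-def2-SVP (with p functions on hydrogen). For this saddle point the calculation finds a 15.2 kcal/mol barrier in electronic energy above the separated molecules at ωB97M-V/def2-TZVP//B3LYP-D3(BJ)/ma-def2-SVP (with p functions on hydrogen) in a conductor-like polarizable continuum model of acetonitrile. On the height of the climb, the blind forecast of 15.0 kcal/mol for the barrier in electronic energy above the separated molecules at ωB97M-V/def2-TZVP//B3LYP-D3(BJ)/ma-def2-SVP (with p functions on hydrogen) in a conductor-like polarizable continuum model of acetonitrile was 0.2 kcal/mol too low, which counts as a hit. The balance of the two sides is a 0.0 kcal/mol reaction energy in electronic energy between the separate, relaxed molecules of the two sides at ωB97M-V/def2-TZVP//B3LYP-D3(BJ)/ma-def2-SVP (with p functions on hydrogen) in a conductor-like polarizable continuum model of acetonitrile. The blind forecast of 0.0 kcal/mol for the reaction energy in electronic energy between the separate, relaxed molecules of the two sides at ωB97M-V/def2-TZVP//B3LYP-D3(BJ)/ma-def2-SVP (with p functions on hydrogen) in a conductor-like polarizable continuum model of acetonitrile was exactly right, which counts as a hit.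

Next comes the kind of energy. Zero-point energy is the vibrational energy that a molecule keeps even in its lowest vibrational state. With it included, the computed value is a 14.5 kcal/mol barrier in electronic energy with zero-point energy above the separated molecules at ωB97M-V/def2-TZVP//B3LYP-D3(BJ)/ma-def2-SVP (with p functions on hydrogen) in a conductor-like polarizable continuum model of acetonitrile. The thermal terms lead to a 14.5 kcal/mol barrier in enthalpy above the separated molecules at ωB97M-V/def2-TZVP//B3LYP-D3(BJ)/ma-def2-SVP (with p functions on hydrogen) in a conductor-like polarizable continuum model of acetonitrile. The same saddle point then stands at a 21.0 kcal/mol barrier in free energy (harmonic, 1 atm) above the separated molecules at ωB97M-V/def2-TZVP//B3LYP-D3(BJ)/ma-def2-SVP (with p functions on hydrogen) in a conductor-like polarizable continuum model of acetonitrile. As to that change of kind, going from electronic energy to free energy (harmonic, 1 atm) at B3LYP-D3(BJ)/ma-def2-SVP (with p functions on hydrogen) in a conductor-like polarizable continuum model of acetonitrile raises the barrier, counted from the separated molecules, by 5.9 kcal/mol. A different handling of the soft vibrations yields a 21.9 kcal/mol barrier in free energy (low modes after Grimme, 1 atm) above the separated molecules at ωB97M-V/def2-TZVP//B3LYP-D3(BJ)/ma-def2-SVP (with p functions on hydrogen) in a conductor-like polarizable continuum model of acetonitrile. Changing the standard state of that last figure leaves a 20.0 kcal/mol barrier in free energy (low modes after Grimme, 1 M) above the separated molecules at ωB97M-V/def2-TZVP//B3LYP-D3(BJ)/ma-def2-SVP (with p functions on hydrogen) in a conductor-like polarizable continuum model of acetonitrile.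

Finally the level of theory: keeping the structures of the saddle point and of the minima on both sides as B3LYP-D3(BJ)/ma-def2-SVP (with p functions on hydrogen) gave them, the barrier in electronic energy above the separated molecules in a conductor-like polarizable continuum model of acetonitrile is 9.3 kcal/mol at B3LYP-D3(BJ)/ma-def2-SVP (with p functions on hydrogen), 14.1 kcal/mol at PBE0-D3(BJ)/def2-TZVP, 15.5 kcal/mol at ωB97X-D/def2-TZVP and 15.2 kcal/mol at ωB97M-V/def2-TZVP.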